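A methyl group sits on each end of the triple bond, and a propyl chain sits on the sulfur, in the reaction as drawn: `C[C:4]#[C:5]C.CCC[S:2][OH:9]>>CCC[S@:2](/[C:5](C)=[CH:4]/C)=[O:9]`. As drawn, from left to right, this step is a syn addition of a sulfenic acid to an alkyne over five centres, giving the vinyl sulfoxide. The left side holds two molecules. The alkyne `C[C:4]#[C:5]C` is a four-carbon chain with C4 and C5, the triple-bonded pair, in its middle. The sulfenic acid `CCC[S:2][OH:9]` has S2 bonded to the propyl chain and to O9, and O9 bonded to H9. The right side holds one molecule, the vinyl sulfoxide `C/[CH:4]=[C:5](\C)[S@:2](=[O:9])CCC`. Two bonds are new there, C5-S2 and C4-H9, and O9-H9 is gone: H9 passes from O9 to C4. C4-C5 is drawn double on this side. C5 now carries S2 and its methyl group, while C4 carries the former H9 and its methyl group. S2 carries the propyl chain, C5 and O9, with the sulfur-oxygen link drawn double. A reaction energy is the difference between the separate, relaxed molecules of the two sides; the geometries come from B3LYP-D3(BJ)/def2-SVP and stay the same at both levels; all energies are electronic energies in the gas phase. The reaction energy of this step is -23.3 kcal/mol at B3LYP-D3(BJ)/def2-SVP, -28.0 kcal/mol at ωB97M-V/def2-TZVP: the reaction energy shifts by -4.7 kcal/mol. For this class (289 counted steps), the shift has a median of -4.4 kcal/mol, eight of ten from -5.1 kcal/mol to -2.8 kcal/mol; this step, one of those counted, lies inside that span. For a further step of this class, the estimate of the reaction energy at ωB97M-V/def2-TZVP is the value at B3LYP-D3(BJ)/def2-SVP less 4.4 kcal/mol, give or take 1.6 kcal/mol (how far that span reaches from its median); the margin tells how well the one level can stand in for the other in this class, not how accurate either is. Worked on this step, -23.3 kcal/mol less 4.4 kcal/mol makes -27.7 kcal/mol, where ωB97M-V/def2-TZVP gives -28.0 kcal/mol; the difference, 0.3 kcal/mol, is inside the margin.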